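Take the groups on the reacting atoms in `CCOC(=O)[C:7]#[N+:2][O-:4].C[C:5]#[C:3]Br>>CCOC(=O)[c:7]1[n:2][o:4][c:3](Br)[c:5]1C`. The ester group sits directly on C7, which is joined to N2, and N2 carries O4. In the other partner the triple bond runs between C5 and C3. C5 carries a methyl group and C3 carries bromine. Two bonds form, C7-C5 and O4-C3. The product has a five-membered ring that keeps the ester group, the methyl group and the bromine.

The step drawn here, read from left to right, is a 1,3-dipolar cycloaddition of a nitrile oxide to an alkyne.

What would a chemist make of this from the drawing alone? The forecaster reasoned that the ester group would pull electron density from the dipole. It thought that the methyl group would push electron density toward the triple bond and that the bromine would help at C3 as the oxygen came in. The forecaster concluded that this mild push-pull pattern should hold the barrier down. It reasoned that the step would trade two pi bonds for two sigma bonds. It expected a strongly downhill step, with the high-energy nitrile oxide ending up in a ring.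

Now for the numbers. Energies are given in electronic energy at ωB97M-V/def2-TZVP//B3LYP-D3(BJ)/def2-SVP in the gas phase and a barrier is counted from the separated molecules, unless something else is named.

For the climb from the two free molecules, the calculation gives a barrier of 17.0 kcal/mol at ωB97M-V/def2-TZVP//B3LYP-D3(BJ)/def2-SVP in the gas phase, in electronic energy, above the separated molecules. On the height of that climb, the blind forecast of 13.0 kcal/mol for the barrier in electronic energy above the separated molecules at ωB97M-V/def2-TZVP//B3LYP-D3(BJ)/def2-SVP in the gas phase lies 4.0 kcal/mol under the calculated value.

That count starts from molecules far apart, and a chemist mixing two reagents may ask about another starting point. The path has a complex of the two partners at its reactant end. Counting from that complex, the same saddle point carries a barrier of 22.8 kcal/mol at ωB97M-V/def2-TZVP//B3LYP-D3(BJ)/def2-SVP in the gas phase, in electronic energy, above the complex of the two partners. The distance between the two starting points can also be read with the method that built the geometries. There, counted from the complex of the two partners the barrier in electronic energy at B3LYP-D3(BJ)/def2-SVP in the gas phase is 7.7 kcal/mol higher than counted from the separated molecules. Keep basis-set superposition in mind: with a double-zeta basis, partners that sit close use each other's basis functions, so the complex and the saddle point both come out a few kcal/mol too low relative to the separated molecules.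

Now keep the structures and change the method. Keeping the structures of the saddle point and of the minima on both sides as B3LYP-D3(BJ)/def2-SVP gave them, the barrier in electronic energy above the separated molecules in the gas phase is 12.7 kcal/mol at B3LYP-D3(BJ)/def2-SVP, 15.9 kcal/mol at M06-2X/6-31G(d), 17.1 kcal/mol at ωB97X-D/def2-SVP, 19.7 kcal/mol at ωB97X-D/def2-TZVP and 17.0 kcal/mol at ωB97M-V/def2-TZVP. Read as shifts, with B3LYP-D3(BJ)/def2-SVP as the reference, M06-2X/6-31G(d)//B3LYP-D3(BJ)/def2-SVP gives a barrier, counted from the separated molecules, that is 3.2 kcal/mol higher, in electronic energy in the gas phase. The next comparison is this one: with B3LYP-D3(BJ)/def2-SVP as the reference, ωB97X-D/def2-SVP//B3LYP-D3(BJ)/def2-SVP gives a barrier, counted from the separated molecules, that is 4.4 kcal/mol higher, in electronic energy in the gas phase. The triple-zeta basis comes with its own entry, where with B3LYP-D3(BJ)/def2-SVP as the reference, ωB97X-D/def2-TZVP//B3LYP-D3(BJ)/def2-SVP gives a barrier, counted from the separated molecules, that is 7.0 kcal/mol higher, in electronic energy in the gas phase.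

The medium comes last, and two continuum models are on hand for each of two solvents. For the polar nitrile solvent, at B3LYP-D3(BJ)/def2-SVP, in electronic energy, a conductor-like polarizable continuum model of acetonitrile in place of the gas phase raises the barrier, counted from the separated molecules, by 2.1 kcal/mol, and at B3LYP-D3(BJ)/def2-SVP, in electronic energy, the SMD (solvation model based on density) continuum model of acetonitrile in place of the gas phase raises the barrier, counted from the separated molecules, by 2.4 kcal/mol. Turning to the aromatic hydrocarbon solvent, at B3LYP-D3(BJ)/def2-SVP, in electronic energy, a conductor-like polarizable continuum model of toluene in place of the gas phase raises the barrier, counted from the separated molecules, by 1.2 kcal/mol, and at B3LYP-D3(BJ)/def2-SVP, in electronic energy, the SMD (solvation model based on density) continuum model of toluene in place of the gas phase raises the barrier, counted from the separated molecules, by 2.0 kcal/mol.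

That leaves where the step leads once the ring is closed. The separated molecules give a -89.0 kcal/mol reaction energy at ωB97M-V/def2-TZVP//B3LYP-D3(BJ)/def2-SVP in the gas phase, in electronic energy, between the separate, relaxed molecules of the two sides. The path has a -83.2 kcal/mol reaction energy at ωB97M-V/def2-TZVP//B3LYP-D3(BJ)/def2-SVP in the gas phase, in electronic energy, between the minima at the two ends of the path. The path also has a -76.3 kcal/mol reaction energy at B3LYP-D3(BJ)/def2-SVP in the gas phase, in electronic energy, between the minima at the two ends of the path. The blind forecast of -61.0 kcal/mol for the reaction energy in electronic energy between the separate, relaxed molecules of the two sides at ωB97M-V/def2-TZVP//B3LYP-D3(BJ)/def2-SVP in the gas phase lies 28.0 kcal/mol over the calculated value.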